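`[RhH:1]<-1(<-[CH2:2]=[CH:3]1CS/C=C(/C)n1c(C(c2ccc(Cl)cc2)=O)noc1=O)(<-[P](C)(C)c1ccccc1)(<-[C-:5]#[O+])<-[C-]#[O+]>>[Rh:1](<-[C-]#[O+])(<-[C-:5]#[O+])([C@@H:3]([CH3:2])CS/C=C(/C)n1c(noc1=O)C(=O)c1ccc(cc1)Cl)<-[P](c1ccccc1)(C)C`

Begin at the chlorine on the benzene ring. Opposite the chlorine, that ring carries a ketone carbonyl, and the carbonyl carbon joins a five-membered ring holding a ring oxygen, two ring nitrogens and a second carbonyl. One ring nitrogen of that ring carries an alkene carbon with a methyl group. The alkene continues to a sulfur atom, the sulfur to a methylene group, and the methylene to C3. C3 and its end carbon C2 form a second alkene, held side-on by Rh1, and H1 sits on the metal. The ligands of Rh1 at the start include dimethylphenylphosphine and two carbon monoxide ligands.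

The step is a hydride shift from rhodium to the end carbon of a bound alkene. Which bonds change? As drawn, C2-H1 forms, and Rh1-H1 and Rh1-C2 break. In the drawn end, Rh1 holds C3 alone, C3 carries the methylene that leads to sulfur, and C2 has become a methyl group bearing the former H1. The tail from the methylene to the chlorine takes no part in the bond changes.

The drawing leaves some matters open. How does the alkene lie at the start, how far has H1 travelled at the transition state, and what does the step cost? The source of both geometries and energies is OrbMol v2 (a neural network potential). At the start the alkene lies across the line from Rh1 to H1, so its turn is part of the climb. Rh1-H1 runs from 1.57 Å in the reactant form to 1.62 Å in the transition structure. C2-H1 is 1.62 Å in the transition structure and 1.09 Å in the product form. Rh1-C2 is 2.23 Å at the transition state, and at the saddle point Rh1-C3 is 2.12 Å. In the reactant form C3-C2 is 1.40 Å, at the saddle point 1.43 Å, in the product form 1.53 Å. The angle Rh1-H1-C2 is 87° in the transition state, and at the transition state the angle C3-Rh1-H1 comes to 77°. C5 is the carbon of a carbon monoxide ligand on the metal. In the reactant form Rh1-C5 is 1.93 Å, at the saddle point 1.91 Å, in the product form 1.90 Å.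

OrbMol v2 was fitted to ωB97M-V/def2-TZVPD, and a small network taught at this level on like steps corrected its electronic energies. What, then, does the climb cost? Counting starts at the starting form, in gas-phase electronic energy. The step has a 16.2 kcal/mol barrier. The barrier rests on one starting conformer. The step ends 5.0 kcal/mol below its start. The product form faces a barrier that comes to 21.2 kcal/mol for the way back.

Were other arrangements around the metal examined? Forms with the ligands rearranged were not computed. Does the scale include the vibrational energy of the atoms? Zero-point energy is left out of the electronic energies, and a hydrogen moves in this step.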